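`C=C1C(C)=[C:9](C)[O:4][NH:8]1`

C9 carries a methyl group and O4, while N8 carries a hydrogen, O4 and a ring carbon bearing an exocyclic methylene group, in the step drawn as `C=C1C(C)=[C:9](C)[O:4][NH:8]1>>C=C1C(C)=[C:9](C)[N@H+:8]1[O-:4]`.

A class here gathers steps in which the same bonds change; in this step a carbon-nitrogen bond forms and a carbon-oxygen bond breaks; its fellow members are steps that start from one molecule, from two public data sets, recomputed here. Of a structure only the changing bonds, and which of them have an atom in common, decide on membership; 10 non-hydrogen atoms is the largest member's size.

What is the starting molecule? It is a neutral five-membered ring made up of C9, O4, N8 and two further carbons. N8 and O4 are neighbours in this ring. C9 is doubly bonded to a ring carbon that carries the second methyl group, and that carbon is joined to the methylene-bearing carbon, which is bonded to N8.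

Which bonds change? C9-O4 breaks and N8-C9 forms. The two bonds share C9, which passes from O4 to N8.

What is new in the product? The new N8-C9 bond closes a four-membered ring. N8 now bears four bonds, to C9, the methylene-bearing carbon, O4 and hydrogen, and has a formal positive charge. O4 is bonded to N8 alone and has a formal negative charge.

Both barriers count from the minimum at the reactant end of the path, at B3LYP-D3(BJ)/def2-SVP in the gas phase, with geometries and harmonic frequencies of that level; in this class one molecule passes through the saddle point. At absolute zero the vibrations still hold energy, the zero-point energy; its change up to the saddle point corrects the electronic barrier. This step has an electronic barrier of 89.7 kcal/mol; with zero-point energy it stands at 86.5 kcal/mol: a correction of -3.2 kcal/mol. 111 steps counted for the class: a median correction of -1.9 kcal/mol, four in five between -2.2 kcal/mol and -1.4 kcal/mol; this step's correction lies under that range. The rule to carry over: electronic barrier less 1.9 kcal/mol gives the barrier with zero-point energy, within 0.5 kcal/mol for at least four in five counted steps. For this step the median correction gives 87.8 kcal/mol, the computed barrier 86.5 kcal/mol: a gap of 1.3 kcal/mol, outside the margin.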